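Student: What happens, bond by bond, in this reaction: `COC(=O)CN1C(=O)[CH:6]=[CH:3]C1=O.FC(F)(F)[C:5](=[O:9])[O:2][OH:8]>>COC(=O)CN1C(=O)[C@@H:6]2[C@H:3](C1=O)[O:8]2.FC(F)(F)[C:5]([OH:9])=[O:2]`?

Tutor: Let us start with the bonds that have to be made and broken. Three bonds form: C6-O8, C3-O8 and H8-O9. Two break: O8-H8 and O8-O2. Now place the atoms on the drawing. The first reactant has a five-membered ring with one nitrogen and two carbonyl groups, and the nitrogen carries a methylene group that leads to the ester group. C6 and C3 are the two doubly bonded carbons of that ring, each joined to one of the carbonyl carbons. In the second reactant a trifluoromethyl group stands on C5. C5 carries O9 through a double bond and O2 through a single bond, O2 is joined to O8, and O8 carries H8. On the product side O8 is bonded to both C6 and C3, and the former H8 is bonded to O9. The first product holds a three-membered ring made of two carbons and one oxygen. The drawing also has C6-C3 dropping to a single bond, C5-O9 dropping to a single bond and O2-C5 rising to a double bond.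

The step drawn here, read from left to right, is an epoxidation of an alkene by a peracid (the Prilezhaev reaction).

Several things are open: where the transition state lies, how high it stands, and in what sequence the bonds change. We need two conventions for the answers. The setting, unless another is named: electronic energy, B3LYP-D3(BJ)/def2-SVP, the gas phase, with a barrier measured from the complex of the two partners. The bond orders are of Wiberg's kind, in the IAO basis.

Now we follow the path from the reactant end toward the product end. Where does the transition state lie? The transition state comes at 39% of the stretch of the path in which the bonds change. The climb to it comes out as a barrier of 26.0 kcal/mol at B3LYP-D3(BJ)/def2-SVP in the gas phase, in electronic energy, above the complex of the two partners. Beside that stands a barrier of 37.5 kcal/mol at ωB97M-V/def2-TZVP//B3LYP-D3(BJ)/def2-SVP in the gas phase, in electronic energy, above the complex of the two partners.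

How do C3, C6, O2 and H8 stand around O8 at that point? At 39% of the stretch of the path in which the bonds change, the electronic energy at B3LYP-D3(BJ)/def2-SVP in the gas phase is 26.0 kcal/mol above the complex of the two partners, with C6-O8 at 2.27 Å (bond order 0.25), C3-O8 at 1.81 Å (0.45), H8-O9 at 1.59 Å (0.16), O8-H8 at 1.02 Å (0.69), O8-O2 at 1.85 Å (0.49).

Does this transition state count as early or late? Early or late is judged here by the bond orders: on average the several forming and breaking bonds have come 31% of their way at the transition state (early under 40%, late over 60%), which makes it early; the place on the way, in per cent of the stretch, is a second measure.

Of the two new bonds to O8, which has come further at the transition state? C3-O8 is further along than C6-O8 at the transition state. And how does O8-O2 stand beside O8-H8 there? O8-O2 is further along than O8-H8 at the transition state.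

Do the bonds change together or one after the other? Along the path O8-O2 and C3-O8 change together, and along the path O8-O2 changes before C6-O8. Along the path H8-O9 and O8-H8 change together, and along the path O8-O2 changes before O8-H8. Along the path the bonds change in one stage.

Now for H8: how do O8-H8 and H8-O9 stand further along the path? At 76% of the stretch of the path in which the bonds change, the electronic energy at B3LYP-D3(BJ)/def2-SVP in the gas phase is 7.9 kcal/mol above the complex of the two partners, with C6-O8 at 1.95 Å (bond order 0.61), C3-O8 at 1.47 Å (0.87), H8-O9 at 1.24 Å (0.46), O8-H8 at 1.26 Å (0.38), O8-O2 at 2.18 Å (0.12).

From the point at 76% of that stretch the energy has 54.4 kcal/mol yet to fall to the minimum at the product end of the path. The step has a reaction energy of -46.5 kcal/mol at B3LYP-D3(BJ)/def2-SVP in the gas phase, in electronic energy, between the minima at the two ends of the path.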